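`c1ccc(-c2cccc([C:6]3=[CH:8][C:1](=[O:7])[C:2](=[O:9])[O:3]3)c2)nc1`

Seeing the structures, the forecaster thought of the ring carbon C2 as the centre of the whole event. The reaction as drawn is `c1ccc(-c2cccc([C:6]3=[CH:8][C:1](=[O:7])[C:2](=[O:9])[O:3]3)c2)nc1>>c1ccc(-c2cccc([C:6]([CH:8]=[C:1]=[O:7])=[O:3])c2)nc1.[C-:2]#[O+:9]`. As drawn, from left to right, this step is a loss of carbon monoxide from a furan-2,3-dione to an alpha-oxoketene.

The five-membered ring of the reactant holds O3, C2, C1, C8 and C6. C1 carries O7, C2 carries O9, and C6 carries the aryl group with its attached pyridine ring. Two bonds break, O3-C2 and C2-C1. C2 leaves triply bonded to O9 as carbon monoxide, while O3 ends as a ketone oxygen on C6, C8-C6 drops to a single bond, C1-C8 rises to a double bond and C1 stays bonded to O7 in the ketene unit.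

From these structures the forecaster reasoned that loss of a very stable small molecule would offset the cost of the bond breaking. It argued that the two adjacent carbonyls should repel through their dipoles. The forecaster thought that the aryl group on C6 would further stabilize the conjugated ketene. It reasoned that entropy should favour the fragmentation and should bring the free-energy barrier under the enthalpic one. The forecaster concluded with one estimate for the barrier in free energy.

The two breaking bonds were expected to differ in their advance. The forecaster reasoned that O3-C2 should be the weaker and more polar bond. It expected developing carbonyl character at C6 to assist that cleavage and to leave O3-C2 the more stretched of the two. The forecaster assumed that C2-C1 would complete its cleavage only once C2 had acquired triple-bond character to O9. The forecaster guessed a distance for each bond. It pictured one bond as largely broken and the other as partly broken. It concluded that the product side would be favoured by enthalpy and entropy and that the transition state should be central.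

The discussion now leaves the forecast for the calculation, and the energies come in turn. For these, the level is ωB97X-D/def2-SVP//B3LYP-D3(BJ)/def2-SVP in the gas phase and the energies are given in free energy (harmonic, 1 M), unless something else is named; a barrier is counted from the minimum at the reactant end of the path. The saddle point on this path carries a single imaginary frequency of 260i cm-1, and the path has a single stage. The height of the step comes out as a barrier in free energy (harmonic, 1 M) above the minimum at the reactant end of the path at ωB97X-D/def2-SVP//B3LYP-D3(BJ)/def2-SVP in the gas phase that comes to 28.9 kcal/mol. The blind forecast of 29.0 kcal/mol for the barrier in free energy (harmonic, 1 M) above the minimum at the reactant end of the path at ωB97X-D/def2-SVP//B3LYP-D3(BJ)/def2-SVP in the gas phase lies 0.1 kcal/mol over the calculated value and counts as a hit. Across the step as a whole, the calculation arrives at a reaction energy in free energy (harmonic, 1 M) between the minima at the two ends of the path at ωB97X-D/def2-SVP//B3LYP-D3(BJ)/def2-SVP in the gas phase that comes to 11.8 kcal/mol. At this level and between these minima, the forecast that the product side would be favoured does not hold.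

The geometry of the ring opening comes next, bond by bond. The carbon-oxygen bond of the ring starts with an O3-C2 distance of 1.39 Å at the reactant end of the path, and the saddle point shows an O3-C2 distance of 2.07 Å at the transition state. The forecast of 1.98 Å for O3-C2 is 0.09 Å shorter than the calculated value and counts as a hit. The bond between the two carbonyl carbons starts with a C2-C1 distance of 1.56 Å at the reactant end of the path, and the optimised saddle point has a C2-C1 distance of 2.08 Å at the transition state. The forecast of 1.75 Å for C2-C1 is 0.33 Å shorter than the calculated value.

The electronic description of the same structures needs its convention: the charges are IAO charges and the bond orders are of Wiberg's kind, in the IAO basis, at B3LYP-D3(BJ)/def2-SVP. The two ring bonds in question carry an O3-C2 bond order of 0.25 at the transition state and a C2-C1 bond order of 0.35. The departing unit and the ketene end show a C2-O9 bond order of 2.39 and an O7-C1 bond order of 1.95. Along the remaining chain stand an O3-C6 bond order of 1.55, a C1-C8 bond order of 1.45 and a C8-C6 bond order of 1.20. On the departing carbon, the two points compare as C2 with a charge of 0.47 e at the reactant end of the path against C2 with a charge of 0.27 e at the transition state. The ring oxygen gives O3 with a charge of -0.32 e at the reactant end of the path against O3 with a charge of -0.42 e at the transition state. In the motion across the saddle point, O3-C2 makes up 35% of the stretching of the two breaking bonds in the imaginary mode, and C2-C1 makes up 65% of the stretching of the two breaking bonds in the imaginary mode. The step has a synchronicity of 0.88 at the transition state. O3-C2 stands at 75% of its change in bond order at the transition state, and C2-C1 stands at 59% of its change in bond order. On average the two breaking bonds stand at 67% of their change in bond order. The blind forecast that the transition state would be central does not hold: the saddle point is late. For steps of this kind the more reliable ωB97M-V/def2-TZVP puts the reaction energy about 8 kcal/mol lower than ωB97X-D/def2-SVP does, which would make it about +4 kcal/mol in free energy for this step. For steps of this kind ωB97M-V/def2-TZVP puts the barrier about 6 kcal/mol lower than ωB97X-D/def2-SVP does.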